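We begin with the ring of atoms in which the bonds change, and to see it we write the step on the board as drawn: `O=[N+]([O-])/[CH:8]=[CH:9]/[CH:1]=[CH2:3].CCC(=O)[C:4](C)=[CH2:5]>>CCC(=O)[C@@:4]1(C)[CH2:3][CH:1]=[CH:9][C@H:8]([N+](=O)[O-])[CH2:5]1`. At the transition state the reacting atoms C3, C1, C9, C8, C5 and C4 form a ring of six atoms. The step drawn here, read from left to right, is a Diels-Alder reaction. Let us walk round that ring. C3 is a methylene end of the open chain, and C8, at the other end of that chain, carries the nitro group. C4 bears the propanoyl group and a methyl group, and C5 is a methylene end. C3-C4 forms and C8-C5 forms, so two new bonds close the ring. C1-C9 rises to a double bond. C3-C1 drops to a single bond, C9-C8 drops to a single bond, and C4-C5 drops to a single bond. The saddle point on the board is exo, with the propanoyl carbonyl group s-cis to the reacting C4-C5 double bond.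

The saddle point and the minima on both sides are optimised at B3LYP-D3(BJ)/def2-SVP in the gas phase. Two questions now stand in front of us. How high does this saddle point lie above the separated molecules? And how far does that number differ from level to level on these same structures?

What follows is electronic energy at B3LYP-D3(BJ)/def2-SVP in the gas phase, with each barrier counted from the separated molecules, wherever nothing else is named. The calculation gives an 11.6 kcal/mol barrier in electronic energy above the separated molecules at B3LYP-D3(BJ)/def2-SVP in the gas phase. The step as a whole comes out with a -43.3 kcal/mol reaction energy in electronic energy between the separate, relaxed molecules of the two sides at B3LYP-D3(BJ)/def2-SVP in the gas phase.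

Now we keep the structures as they are and go on, one functional after another, and within each functional one basis set after another. Our opening single point brings a 15.4 kcal/mol barrier in electronic energy above the separated molecules at M06-2X/6-311+G(d,p)//B3LYP-D3(BJ)/def2-SVP in the gas phase. For the two ends of the step we have a -46.5 kcal/mol reaction energy in electronic energy between the separate, relaxed molecules of the two sides at M06-2X/6-311+G(d,p)//B3LYP-D3(BJ)/def2-SVP in the gas phase. With B3LYP-D3(BJ)/def2-SVP as the reference, M06-2X/6-311+G(d,p)//B3LYP-D3(BJ)/def2-SVP gives a barrier, counted from the separated molecules, that is 3.8 kcal/mol higher, in electronic energy in the gas phase.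

Next we stay with that functional and change its basis set, which brings us to a 17.6 kcal/mol barrier in electronic energy above the separated molecules at M06-2X/def2-TZVP//B3LYP-D3(BJ)/def2-SVP in the gas phase. The two ends of the step now stand at a -43.4 kcal/mol reaction energy in electronic energy between the separate, relaxed molecules of the two sides at M06-2X/def2-TZVP//B3LYP-D3(BJ)/def2-SVP in the gas phase. With B3LYP-D3(BJ)/def2-SVP as the reference, M06-2X/def2-TZVP//B3LYP-D3(BJ)/def2-SVP gives a barrier, counted from the separated molecules, that is 6.0 kcal/mol higher, in electronic energy in the gas phase.

We take up the second functional with the basis set we started from, and we write down a 17.4 kcal/mol barrier in electronic energy above the separated molecules at ωB97X-D/6-311+G(d,p)//B3LYP-D3(BJ)/def2-SVP in the gas phase. Beside it goes a -46.8 kcal/mol reaction energy in electronic energy between the separate, relaxed molecules of the two sides at ωB97X-D/6-311+G(d,p)//B3LYP-D3(BJ)/def2-SVP in the gas phase. With B3LYP-D3(BJ)/def2-SVP as the reference, ωB97X-D/6-311+G(d,p)//B3LYP-D3(BJ)/def2-SVP gives a barrier, counted from the separated molecules, that is 5.8 kcal/mol higher, in electronic energy in the gas phase.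

One combination remains on the board, and for the saddle point it has a 19.4 kcal/mol barrier in electronic energy above the separated molecules at ωB97X-D/def2-TZVP//B3LYP-D3(BJ)/def2-SVP in the gas phase. For the whole step it has a -44.1 kcal/mol reaction energy in electronic energy between the separate, relaxed molecules of the two sides at ωB97X-D/def2-TZVP//B3LYP-D3(BJ)/def2-SVP in the gas phase. With B3LYP-D3(BJ)/def2-SVP as the reference, ωB97X-D/def2-TZVP//B3LYP-D3(BJ)/def2-SVP gives a barrier, counted from the separated molecules, that is 7.8 kcal/mol higher, in electronic energy in the gas phase.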